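The forecaster came to this single step with the structures, the bonds that change, the level and the medium in hand, and it saw no number of the calculation. The step as drawn is `C[C:7](N)([C@H]1[O:4][C@H:9]1O)[CH3:8]>>C[C@:7]1(N)[C@H]([C@@H:9](O)[CH3:8])[O:4]1`. On the left, C7 carries the amino group, two methyl groups, one of them C8, and one carbon of a three-membered ring. O4 bridges that ring carbon and C9, and C9 bears the hydroxyl group. On the right, the three-membered ring holds C7, O4 and the same ring carbon, and that carbon now carries C9. C9 bears the hydroxyl group and C8. Two bonds form, C9-C8 and C7-O4, and two break, C7-C8 and C9-O4.

The forecaster pictured a concerted double shift in which C8 would move from C7 to C9 and O4 would move from C9 to C7. It reasoned that no charged species and no departing leaving group would ease the step. The forecaster argued that the cost would lie in stretching a strong carbon-carbon bond and a ring carbon-oxygen bond while the new bonds were only partly made. It thought that the amino group on C7 and the hydroxyl group on C9 would help somewhat by feeding electron density into those carbons. It still expected a neutral skeletal rearrangement of this kind to be expensive. The forecaster argued that one epoxide would be traded for another and one methyl-carbon bond for another. It concluded that the step would be close to thermoneutral and that the transition state would be central. For the breaking C7-C8 bond it expected a typical stretched distance for a migrating methyl group. It expected the forming C7-O4 bond to be somewhat shorter since oxygen bonds should be shorter and the ring closure should be well along.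

Turning to energies, the level is ωB97M-V/def2-TZVP//B3LYP-D3(BJ)/def2-SVP in the gas phase and the energies are given in electronic energy, unless something else is named; a barrier is counted from the minimum at the reactant end of the path. For this rearrangement the calculation gives a barrier of 89.7 kcal/mol in electronic energy above the minimum at the reactant end of the path at ωB97M-V/def2-TZVP//B3LYP-D3(BJ)/def2-SVP in the gas phase. The blind forecast of 46.0 kcal/mol for the barrier in electronic energy above the minimum at the reactant end of the path at ωB97M-V/def2-TZVP//B3LYP-D3(BJ)/def2-SVP in the gas phase lies 43.7 kcal/mol under the calculated value. The overall step comes out with a reaction energy of -2.3 kcal/mol in electronic energy between the minima at the two ends of the path at ωB97M-V/def2-TZVP//B3LYP-D3(BJ)/def2-SVP in the gas phase.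

The geometry of the four reacting atoms comes next. For the bond to the migrating methyl group, the optimised structures have C7-C8 at 1.54 Å at the reactant end of the path and C7-C8 at 2.02 Å at the transition state. The forecast of 2.10 Å for C7-C8 is 0.08 Å longer than the calculated value and counts as a hit. The new bond to oxygen appears with C7-O4 at 2.46 Å and C7-O4 at 1.45 Å at the product end of the path. The blind forecast of 1.95 Å for C7-O4 at the transition state is 0.51 Å shorter than the calculated value. At C9 the saddle point carries C9-C8 at 2.21 Å and C9-O4 at 2.35 Å. The matching ends of the path have C9-C8 at 1.53 Å at the product end of the path and C9-O4 at 1.41 Å at the reactant end of the path.

The electronic picture of the same structure needs its convention: charges are IAO charges and bond orders are Wiberg bond orders in the IAO basis, at B3LYP-D3(BJ)/def2-SVP. On the oxygen in transit, the calculation places -0.42 e on O4 at the reactant end of the path and -0.65 e on O4 at the transition state. The migrating methyl carbon has -0.40 e on C8 at the reactant end of the path and -0.52 e on C8 at the transition state. The motion across the saddle point is a single imaginary frequency of 634i cm-1. C7-C8 makes up 60% of the stretching of the four forming and breaking bonds in the imaginary mode, and C9-C8 makes up 28% of the stretching of the four forming and breaking bonds in the imaginary mode. C7-O4 makes up 6% of the stretching of the four forming and breaking bonds in the imaginary mode, and C9-O4 makes up 6% of the stretching of the four forming and breaking bonds in the imaginary mode.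

How far has each bond come? The bond order of C9-O4 at the transition state, 0.24, is smaller than that of C7-C8, 0.52, and the bond order of C9-C8 at the transition state, 0.35, is larger than that of C7-O4, 0.14. Along the path the bonds change in one stage. Along the path C7-O4 lags behind C9-O4, and along the path C7-O4 lags behind C7-C8. In terms of progress, C9-O4 has covered 77% of the way to its product bond order at the transition state, and C7-C8 has covered 47% of the way to its product bond order. C9-C8 has covered 35% of the way to its product bond order, and C7-O4 has covered 14% of the way to its product bond order. The four forming and breaking bonds have made 43% of their change in bond order on average. As to the position of the saddle point along the path, the blind forecast that the transition state would be central holds: the transition state is central.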